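We put the structure on the board, `COc1ccc[c:1](OC)[c:7]1[C:3](=[O:2])[NH:4][c:5]1c2nc[nH]c2nc[n:6]1`, and start walking at the methoxy group at its far end. That group sits on a benzene ring. Going round the ring we reach C1, which carries another methoxy group, and then C7, the ring carbon between the pair of methoxy-bearing carbons. C7 carries the carbonyl carbon C3, and C3 holds O2 by a double bond. From C3 we step onto N4, the amide nitrogen, which bears H4 and C5. C5 belongs to a purine: a pyrimidine ring fused to an imidazole ring, with the ring nitrogen N6 bonded to C5. No bond forms or breaks: this is a turn about the carbon-nitrogen bond of an N-aryl amide. The moving part is C3-N4, with O2 and the benzene ring on its carbon end, and H4 and the purine on its nitrogen end. Both energies and geometries were obtained with the neural network potential OrbMol v2. The drawing leaves several things open, and we write them beside it. Which groups change sides as the bond turns? Does C3-N4 stretch on the way up? Does N4 stay flat or pucker? Does the benzene ring, with a methoxy group flanking C7 on each side, sit still while the amide turns? How much energy does the trip cost, and where does it end?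

We begin with the swap. H4 and C5 trade places: H4 is on the side of O2 in the first minimum, C5 in the second minimum. Now we follow the torsions round the bond. The torsion O2-C3-N4-H4 is about 5° in the first minimum, 59° in the transition state and about -175° in the second minimum. The torsion angle O2-C3-N4-C5 goes from about 180° through -82° at the saddle point to about -5°. At the saddle point H4 and C5 straddle the carbonyl plane and lean toward O2. We turn to the bond itself. C3-N4 goes from 1.39 Å through 1.45 Å at the saddle to 1.39 Å. Next we look at the nitrogen and its link to the purine. At the transition state the angle sum at N4 comes to about 350°; it is 360° in the first minimum and 360° in the second minimum. The departure from flat about N4-C5 moves from about 10° in the first minimum to about 15° at the saddle and to about 10° in the second minimum. We walk back along the chain toward the benzene ring. The group joined through C7-C3 turns as well: in the first minimum the tilt about C7-C3, counted from flat, is about 75°, at the transition state about 25°, in the second minimum about 70°.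

OrbMol v2 aims to copy ωB97M-V with def2-TZVPD. With the shapes on the board, we turn to the energies. Gas-phase electronic energy is meant, counted from the first minimum. The climb costs us a barrier of 14.3 kcal/mol. The path was followed from a single starting conformer. The step ends 3.4 kcal/mol above its start. From there we face a return barrier of 10.9 kcal/mol. Just one of the two ways over the top was followed.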